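`C/[CH:6]=[CH:8]/[CH2:2][O:3][C:4]#[N:9]>>C[C@@H:6]([CH:8]=[CH2:2])[N:9]=[C:4]=[O:3]`

`COC/[CH:6]=[CH:8]/[CH2:2][O:3][C:4]#[N:9]>>COC[C@H:6]([CH:8]=[CH2:2])[N:9]=[C:4]=[O:3]`

One class holds both reactions shown: taken from left to right as drawn, either one is a [3,3]-sigmatropic rearrangement of an allylic cyanate or thiocyanate to an isocyanate or isothiocyanate.

Both reactions share the labelled atoms C6, C8, C2, O3, C4 and N9, linked in that order on the left-hand side. There the methyl member and the methoxymethyl member each stand as an allylic cyanate, with a double bond between C6 and C8 and a cyano group on O3. On the right-hand side each stands as an isocyanate, with N9 and a vinyl group on C6. The new bond N9-C6 forms, and O3-C2 breaks. C2-C8 rises to a double bond, and C8-C6 drops to a single bond. C4-O3 rises to a double bond, and the triple bond N9-C4 becomes a double bond. The one group changed is the substituent on C6: methyl in the methyl member, methoxymethyl in the methoxymethyl member. On both sides it stands directly on C6, an atom whose bonds change.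

For both members the reaction energy is taken between the reactant and the product, each at its lowest located minimum, right-hand side less left-hand side; only the level changes; the reaction energies stay electronic and in the gas phase; lower means more negative or less positive, and a lower member is named only where the two differ by more than 1.0 kcal/mol; at neither level is a structure relaxed again: reactants and products stand as optimised at B3LYP-D3(BJ)/def2-SVP. At B3LYP-D3(BJ)/def2-SVP the methyl member shows a reaction energy of -29.0 kcal/mol, the methoxymethyl member one of -30.4 kcal/mol; the difference comes to 1.4 kcal/mol, and the lower value belongs to the methoxymethyl member. The reaction energies at B3LYP-D3(BJ)/def2-TZVP are -26.9 kcal/mol (the methyl member) and -28.4 kcal/mol (the methoxymethyl member); the difference comes to 1.5 kcal/mol, and the lower value belongs to the methoxymethyl member. The difference, the methoxymethyl member's reaction energy less the methyl member's, is itself a reaction energy: that of a formal exchange, the methoxymethyl member's reaction run forwards and the methyl member's run backwards. From B3LYP-D3(BJ)/def2-SVP to B3LYP-D3(BJ)/def2-TZVP, +2.1 kcal/mol is the shift of the methyl member's reaction energy and +2.0 kcal/mol that of the methoxymethyl member's; the difference between the two changes by 0.1 kcal/mol, from -1.4 kcal/mol to -1.5 kcal/mol. For this class the count runs over 206 pairs, which draw on 148 reactions: a reaction energy shifts by 2.3 kcal/mol in the median, a difference by 0.4 kcal/mol (sizes only); eight in ten differences change by 0.8 kcal/mol at most; a lower member can be named at B3LYP-D3(BJ)/def2-SVP in 152 pairs: at B3LYP-D3(BJ)/def2-TZVP the same member is lower in 145, the other in none, and the call is too close in 7; that count includes this pair. Given a further pair from this class, take the difference as it stands at B3LYP-D3(BJ)/def2-SVP and use that value at B3LYP-D3(BJ)/def2-TZVP: eight pairs out of ten stay within 0.8 kcal/mol; of the 152 ranked pairs the ranking survives in 145; single reaction energies are shifted at least twice as much, 2.3 kcal/mol against 0.4 kcal/mol in the median; agreement between the two settings is counted; the accuracy of either level is a separate matter. The rule, applied to this pair, misses by 0.1 kcal/mol, within the 0.8 kcal/mol allowed; the methoxymethyl member stays the lower member, at B3LYP-D3(BJ)/def2-SVP and at B3LYP-D3(BJ)/def2-TZVP.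

How often such an estimate holds was counted on some computed cases of the class; for further cases it may hold less often.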